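`CS(=O)(=O)[N:3]=[N+:1]=[N-:7].CCC[CH:4]=[CH2:5]`

Two new bonds have to be made, N3-C4 and N7-C5, and two drawn double bonds have to give way: C4-C5 drops to a single bond, and N3-N1 drops to a single bond. The reaction as drawn is `CS(=O)(=O)[N:3]=[N+:1]=[N-:7].CCC[CH:4]=[CH2:5]>>CCC[C@H:4]1[N:3](S(C)(=O)=O)[N:1]=[N:7][CH2:5]1`. The step drawn here, read from left to right, is a 1,3-dipolar cycloaddition of an azide to an alkene.

On the left stand two open-chain molecules. In the azide, a chain of three nitrogens runs N3, N1, N7. N3 carries the methylsulfonyl group, whose sulfur bears two oxygens and a methyl group; N1 has the formal positive charge and N7 the formal negative charge. In the alkene, C4 carries the propyl chain and one hydrogen, and C5 is the methylene end.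

On the right, every atom of both molecules reappears in one molecule. N3 is bonded to C4, N7 is bonded to C5, and the atoms make up a ring of five. Read as a walk round the ring, the sequence is N3, N1, N7, C5, C4 and back to N3. N1 gains no bond to carbon; it stays between N3 and N7, and the ring holds a double bond between N1 and N7. N3 keeps the methylsulfonyl group, the propyl chain stays outside the ring on C4, and C4 is drawn as a stereocentre. The drawing of the ring carries no formal charges.

Following N3-C4 and N7-C5 along the path takes two conventions. Unless something else is named, an energy here is an electronic energy at B3LYP-D3(BJ)/def2-SVP in the gas phase and a barrier is counted from the complex of the two partners. The bond orders are of Wiberg's kind, in the IAO basis and the charges are IAO charges.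

How far apart do N3 and C4 stand, and N7 and C5, at a point on the climb? Once 27% of the stretch of the path in which the bonds change lies behind, the electronic energy at B3LYP-D3(BJ)/def2-SVP in the gas phase has come to 17.2 kcal/mol above the complex of the two partners; N3-C4 measures 2.37 Å (bond order 0.15), N7-C5 measures 2.30 Å (0.21).

Where on the path does the transition state lie? The transition state is reached at 41% of the stretch of the path in which the bonds change.

How high is the barrier at that point? The calculation finds a barrier that comes to 18.8 kcal/mol in electronic energy above the complex of the two partners at B3LYP-D3(BJ)/def2-SVP in the gas phase. Recomputed on the same geometry, the step shows a barrier that comes to 22.5 kcal/mol in electronic energy above the complex of the two partners at ωB97M-V/def2-TZVP//B3LYP-D3(BJ)/def2-SVP in the gas phase.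

How far have the two forming bonds come there? At the transition state the two forming bonds stand, on average, at 33% of their change in bond order; under 40% counts as early and over 60% as late, so it is early; the per cent of the stretch measures something else, the place on the way.

Along the path the bonds change in one stage.

Which lengths and bond orders do N3-C4 and N7-C5 have on the descent from the transition state? Once 49% of the stretch of the path in which the bonds change lies behind, the electronic energy at B3LYP-D3(BJ)/def2-SVP in the gas phase has come to 18.2 kcal/mol above the complex of the two partners; N3-C4 measures 2.17 Å (bond order 0.35), N7-C5 measures 2.02 Å (0.49). At 49% of that stretch the path is not yet at its end: the energy there lies 40.1 kcal/mol above the minimum at the product end of the path. In the calculation the step has a reaction energy that comes to -21.9 kcal/mol in electronic energy between the minima at the two ends of the path at B3LYP-D3(BJ)/def2-SVP in the gas phase.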